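`CC[C:9](=[O:2])/[C:1]([N+](=O)[O-])=[C:8](/C)[O:6][SiH3:4]`

The nitro group on C1, the ethyl group on C9 and the methyl group on C8 are the substituents on the reacting carbon atoms of this step, drawn with its labels as `CC[C:9](=[O:2])/[C:1]([N+](=O)[O-])=[C:8](/C)[O:6][SiH3:4]>>CC/[C:9]([O:2][SiH3:4])=[C:1](\[N+](=O)[O-])[C:8](C)=[O:6]`. As drawn, from left to right, this step is a 1,5-shift of a silyl group between the two oxygens of a silyl enol ether of a 1,3-dicarbonyl compound.

In the reactant `CC[C:9](=[O:2])/[C:1](=[C:8](/C)[O:6][SiH3:4])[N+](=O)[O-]`, C1 bears the nitrogen of the nitro group and is joined to C9 and C8, with a single bond to C9 and a double bond to C8. C8 carries the methyl group and O6, and O6 carries the silyl group, whose silicon atom Si4 holds three hydrogens. C9 carries the ethyl group and a double bond to O2, a carbonyl oxygen with no substituent of its own. The nitro nitrogen bears a formal positive charge and one of its oxygens a formal negative charge, and the molecule as a whole is neutral. Read from one oxygen to the other, the reacting atoms make the open chain O2, C9, C1, C8, O6, five atoms long, with Si4 attached at the O6 end.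

Two bonds belong to the silicon atom: O6-Si4 breaks and O2-Si4 forms. Four bonds of the chain change order as drawn: C9-C1 rises to a double bond, C8-O6 rises to a double bond, O2-C9 drops to a single bond, and C1-C8 drops to a single bond. The nitro, ethyl and methyl groups stay attached to the carbon atoms that held them in the reactant.

New in the product `CC/[C:9]([O:2][SiH3:4])=[C:1](/[C:8](C)=[O:6])[N+](=O)[O-]` are the silyl group on O2, the double bond between C9 and C1, and the carbonyl group of C8, which now forms an acetyl group on C1.

Counted from the reactant at its lowest located minimum; in this class one molecule passes through the saddle point; all at B3LYP-D3(BJ)/def2-SVP, geometries and harmonic frequencies too, as an ideal gas at 298.15 K and 1 atm. From electronic to Gibbs free energy a barrier adds three changes: zero-point energy, thermal enthalpy, and entropy times minus the temperature. The barrier goes from 4.2 kcal/mol in electronic energy to 5.0 kcal/mol in free energy: by +0.8 kcal/mol. The entropy term alone comes to +1.4 kcal/mol: a single molecule keeps its translation and nearly all its rotation on the way to the saddle point. In the 106 reactions counted for this class the median correction is +1.2 kcal/mol, four in five from +0.4 kcal/mol to +2.2 kcal/mol; here it lies inside that range. For a further reaction of the class: its electronic barrier plus 1.2 kcal/mol, margin 1.0 kcal/mol: enough in at least four of five counted reactions. 4.2 kcal/mol plus 1.2 kcal/mol makes 5.4 kcal/mol; computed: 5.0 kcal/mol; the gap, 0.4 kcal/mol, lies inside the margin.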